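`[CuH:1]<-1(<-[C:2]2N(C=CN2c2c(cccc2C)C)c2c(cccc2C)C)<-[CH:4](CNC([C@](C(C)C)(N(C(=O)c2cccnc2)C2CC2)C)=O)=[CH2:3]1`

The groups next to the metal come first: a hydride, H1, and a terminal alkene held side-on through C3 and C4, in the step `[CuH:1]<-1(<-[C:2]2N(C=CN2c2c(cccc2C)C)c2c(cccc2C)C)<-[CH:4](CNC([C@](C(C)C)(N(C(=O)c2cccnc2)C2CC2)C)=O)=[CH2:3]1>>[Cu:1]([C@H:4]([CH3:3])CNC([C@](C(C)C)(N(C(c1cnccc1)=O)C1CC1)C)=O)<-[C:2]1N(C=CN1c1c(C)cccc1C)c1c(C)cccc1C`. In the starting complex Cu1 carries a dixylyl imidazolylidene carbene. C3 is a bare methylene end, whereas C4 carries a side chain holding a secondary amide and, at its end, a tertiary amide with a cyclopropyl group on its nitrogen and a nitrogen-bearing aromatic ring on its carbonyl. Between the amides stands a quaternary stereocentre with a methyl and an isopropyl group. As drawn, the step is an insertion of an alkene into a copper-hydrogen bond that leaves copper on the inner carbon. As the drawing has it, C3-H1 forms while Cu1-H1 and Cu1-C3 break. In the drawn product, C3 has become a methyl group on C4, C4 is a stereocentre bonded to Cu1, and the carbene stays on the metal through C2. Which alkene carbon receives H1, and did the calculation settle that choice? The direction of addition was fixed by the drawing and not found by the calculation, and the direction with Cu1 on C3 is not part of this account. Does another part of the molecule compete for the hydride? No other reactive group of the molecule was tried. Which spin state describes the points along the step? The complex was treated as a singlet throughout. The origin of both geometries and energies is OrbMol v2, a neural network potential; OrbMol v2 imitates ωB97M-V/def2-TZVPD, and a small network trained at this level on like steps corrected both geometries and energies. Does the metal let go of H1 and C3 at the same pace? Cu1-H1 is 1.58 Å in the reactant form and 1.62 Å in the transition structure. Cu1-C3 runs from 2.04 Å in the reactant form to 2.03 Å at the saddle point. How far has H1 travelled onto C3 at the saddle? C3-H1 comes to 1.58 Å at the saddle point. Does the alkene link between C3 and C4 still hold its original length? C4-C3 is 1.38 Å in the reactant form and 1.45 Å in the transition state. What becomes of the carbene link while the hydrogen moves? At the transition state Cu1-C2 reads 1.92 Å. What can be said of the geometry of the product form? Bond lengths at the end are not given, as too few were checked. What does the step cost in energy, and what does it release? Gas-phase electronic energy is meant, counted from the starting minimum. The step requires a climb of 16.8 kcal/mol to the saddle point. The barrier is that of one starting conformer. Counted from the start, the final form is 19.3 kcal/mol lower. The profile also holds a return barrier of 36.1 kcal/mol. Zero-point energy is left out of the electronic energies, and a hydrogen moves in this step.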